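In `COC(=O)c1ccc([C@H:1]2[CH:3]=[C:2](C(F)(F)F)[O:6]2)cc1>>COC(=O)c1ccc(/[CH:1]=[CH:3]/[C:2](C(F)(F)F)=[O:6])cc1`, O6-C1 breaks. O6-C2 rises to a double bond. C3-C1 rises to a double bond. C2-C3 drops to a single bond.

The reactant carries a four-membered ring with one oxygen atom in it. O6 and C3 each join C1 to C2. C1 bears a hydrogen and a benzene ring with the ester group in the para position, and C2 bears the trifluoromethyl group. In the product the ring is gone: C1 and C3 are joined by a double bond drawn trans, and C2 is a carbonyl carbon that holds O6 and the trifluoromethyl group. The stereocentre drawn at C1 of the reactant has no counterpart in the product.

The step drawn here, read from left to right, is a four-electron ring opening of a 2H-oxete.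

Four questions are open. How high does the saddle point of this step stand above the reactant? From which structure is that height counted? How far does the number move when the same structures go to other levels of theory? And where does the step end in energy?

The height comes first, and a height needs a convention. The level is ωB97M-V/def2-TZVP//B3LYP-D3(BJ)/def2-SVP in the gas phase and the energies are given in electronic energy, unless something else is named; a barrier is counted from the reactant at its lowest located minimum. The calculation gives the ring opening a 20.3 kcal/mol barrier in electronic energy above the reactant at its lowest located minimum at ωB97M-V/def2-TZVP//B3LYP-D3(BJ)/def2-SVP in the gas phase.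

That settles the height from one zero, and the next question is whether there is another. The reactant is a single molecule, so no separated partners enter the count. The path of the step has a minimum at its reactant end, and this minimum is a starting point of its own. Counted from there, the same saddle point has a 20.2 kcal/mol barrier in electronic energy above the minimum at the reactant end of the path at ωB97M-V/def2-TZVP//B3LYP-D3(BJ)/def2-SVP in the gas phase.

Does the barrier depend on the level of theory? In the computed series, keeping the structures of the saddle point and of the minima on both sides as B3LYP-D3(BJ)/def2-SVP gave them, the barrier in electronic energy above the reactant at its lowest located minimum in the gas phase is 16.1 kcal/mol at B3LYP-D3(BJ)/def2-SVP, 20.1 kcal/mol at PBE0-D3(BJ)/def2-SVP, 19.5 kcal/mol at ωB97X-D/6-311+G(d,p), 20.0 kcal/mol at ωB97X-D/def2-TZVP and 20.3 kcal/mol at ωB97M-V/def2-TZVP.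

How far does each of these stand from the level that supplied the geometries? For the first comparison, in electronic energy in the gas phase, the change from B3LYP-D3(BJ)/def2-SVP to PBE0-D3(BJ)/def2-SVP//B3LYP-D3(BJ)/def2-SVP raises the barrier, counted from the reactant at its lowest located minimum, by 4.0 kcal/mol. Next, in electronic energy in the gas phase, the change from B3LYP-D3(BJ)/def2-SVP to ωB97X-D/6-311+G(d,p)//B3LYP-D3(BJ)/def2-SVP raises the barrier, counted from the reactant at its lowest located minimum, by 3.4 kcal/mol. Finally, in electronic energy in the gas phase, the change from B3LYP-D3(BJ)/def2-SVP to ωB97X-D/def2-TZVP//B3LYP-D3(BJ)/def2-SVP raises the barrier, counted from the reactant at its lowest located minimum, by 3.9 kcal/mol.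

One question remains: where does the step lead, once the ring has opened and the carbonyl group and the open chain stand as drawn?

The ring opening has a reaction energy of -27.2 kcal/mol in electronic energy between the minima at the two ends of the path at ωB97M-V/def2-TZVP//B3LYP-D3(BJ)/def2-SVP in the gas phase.

The path has a reaction energy of -33.0 kcal/mol in electronic energy between the minima at the two ends of the path at B3LYP-D3(BJ)/def2-SVP in the gas phase.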